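`COC(OC)c1cccc[c:1]1[N+:4]#[C-:5]`

C1-C5 forms and C1-N4 breaks in the reaction as drawn: `COC(OC)c1cccc[c:1]1[N+:4]#[C-:5]>>COC(OC)c1cccc[c:1]1[C:5]#[N:4]`. The step drawn here, read from left to right, is a rearrangement of an isocyanide to a nitrile. The reactant is one molecule, a benzene ring with two substituents on neighbouring ring carbons: an isocyano group and a dimethoxymethyl group. C1 is the ring carbon of the isocyano group, which is attached through N4. C5 is the terminal atom of that group, and a triple bond links it to N4. As drawn, N4 carries a formal positive charge and C5 a formal negative charge. The product is also one molecule, a benzene ring in which a cyano group takes the ring position of the isocyano group. C1-C5 is the new bond, a single bond from the ring carbon to the carbon of the cyano group. C1-N4 is lost, and N4 becomes the terminal atom of the cyano group, triple-bonded to C5. Neither N4 nor C5 carries a formal charge on the product side. C1 is the one atom common to both changing bonds: it exchanges a bond to nitrogen for a bond to carbon. Throughout this class one molecule becomes another; energies, geometries and harmonic frequencies alike come from B3LYP-D3(BJ)/def2-SVP, gas phase; a reaction energy here is the product side's energy less the reactant side's, taken between the reactant and the product, each at its lowest located minimum; free energies are for ideal gases at 298.15 K, each species at 1 atm. This step's reaction energy is -19.1 kcal/mol in electronic energy and -18.9 kcal/mol in free energy: a correction of +0.2 kcal/mol. The correction splits into +0.3 kcal/mol from zero-point energy and thermal enthalpy and -0.1 kcal/mol from the entropy term. For the 14,077 computed steps of whatever class in which one molecule becomes another, the largest with 26 non-hydrogen atoms, the median correction is 0.0 kcal/mol, four in five from -1.7 kcal/mol to +2.8 kcal/mol; for any such step of a class not counted here the electronic reaction energy stands as the estimate; margin 2.8 kcal/mol. Narrowed to this class (192 counted steps) the median correction is +0.4 kcal/mol and four in five fall between +0.1 kcal/mol and +0.5 kcal/mol; the step told here stands inside that range. The finer rule puts the reaction energy in free energy of a further step of the class at its electronic reaction energy plus 0.4 kcal/mol, margin 0.3 kcal/mol, that range's farthest reach from its median; what the margin covers is the correction's spread, not the error of a reaction energy. Here the rule by the count of molecules leaves -19.1 kcal/mol as it stands, and the calculation gives -18.9 kcal/mol: a gap of 0.2 kcal/mol, inside that rule's margin of 2.8 kcal/mol. With the class's median instead, -19.1 kcal/mol plus 0.4 kcal/mol makes -18.7 kcal/mol, 0.2 kcal/mol away from the computed -18.9 kcal/mol, inside the class's margin of 0.3 kcal/mol; the two estimates are equally close.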